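Notes to self: four rival ring closures from one pair of molecules. The dipole is `CC(=O)/[CH:2]=[N+:9](\C)[CH2-:8]`. C2 carries the acetyl group, C8 is a bare methylene end, and N9 sits between them with its methyl group. As drawn, N9 has the formal positive charge and C8 the formal negative one. The alkene is `CC(=O)O[CH:7]=[CH2:6]`. C7 carries the acetoxy group through its oxygen, and C6 is the unsubstituted terminal carbon. Either end of the dipole can meet either end of the alkene, and that is the fork.

One pairing makes C2-C6 and C8-C7: `CC(=O)/[CH:2]=[N+:9](\C)[CH2-:8].CC(=O)O[CH:7]=[CH2:6]>>CC(=O)O[C@@H:7]1[CH2:8][N:9](C)[C@@H:2](C(C)=O)[CH2:6]1`. The product has a five-membered ring holding one nitrogen. C2 and C7, the substituted carbons, end up apart, with C6 between them. The other pairing makes C2-C7 and C8-C6: `CC(=O)/[CH:2]=[N+:9](\C)[CH2-:8].CC(=O)O[CH:7]=[CH2:6]>>CC(=O)O[C@@H:7]1[C@@H:2](C(C)=O)[N:9](C)[CH2:8][CH2:6]1`. Here C2 and C7 end up bonded to each other. Two bonds form in every case, and C6-C7 and C2-N9 each drop to a single bond. Each pairing comes in an exo and an endo form, named by the acetoxy group: endo points it to the side of the dipole's middle atom, exo away from it. Short names for the products: exo apart `CC(=O)O[C@H]1C[C@H](C(C)=O)N(C)C1`, exo bonded `CC(=O)O[C@H]1CCN(C)[C@@H]1C(C)=O`, endo bonded `CC(=O)O[C@@H]1CCN(C)[C@@H]1C(C)=O`, endo apart `CC(=O)O[C@@H]1C[C@H](C(C)=O)N(C)C1`.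

From the structures alone, the forecaster reasoned that the acetyl group would concentrate accepting character at C2, which is probably mistaken, as that group stabilises negative charge at C2 and should leave C8 the more accepting end. It reasoned that the acetoxy oxygen would make C6 the more nucleophilic end of the alkene. On that premise about C2, the forecaster expected that the natural polar match would pair C2 with C6 and C8 with C7. That pairing should also keep the acetyl and acetoxy groups away from each other in the forming ring. Both apart paths were therefore expected to lie clearly below both bonded paths. In the bonded paths C2 would have to attack the carbon already carrying the acetoxy group, which the forecaster judged a poorer match. Within the apart pair, the forecaster expected that endo would lie slightly below exo, because the acetoxy carbonyl oxygen should feel a small attraction to the positive nitrogen centre. Within the bonded pair, the forecaster reasoned that exo would be easier than endo, because endo should bring the acetyl and acetoxy groups to the same side of adjacent forming centres.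

On the energy scale, unless something else is named, barriers are counted from the separated molecules and given in electronic energy, in the gas phase, at ωB97M-V/def2-TZVP//B3LYP-D3(BJ)/def2-SVP. The blind forecast that the barriers would rise in the order the endo substituted carbons apart path, the exo substituted carbons apart path, the exo substituted carbons bonded path and the endo substituted carbons bonded path does not hold: in rising order of the barrier in electronic energy above the separated molecules at ωB97M-V/def2-TZVP//B3LYP-D3(BJ)/def2-SVP in the gas phase: the endo substituted carbons bonded path, 0.6 kcal/mol; the endo substituted carbons apart path, 3.5 kcal/mol, and the exo substituted carbons apart path, 3.7 kcal/mol, and the exo substituted carbons bonded path, 4.1 kcal/mol, about the same.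

Now the endo members side by side: the endo substituted carbons bonded path is favoured over the endo substituted carbons apart path, of the paths computed, and the barrier in electronic energy above the separated molecules at ωB97M-V/def2-TZVP//B3LYP-D3(BJ)/def2-SVP in the gas phase of the endo substituted carbons apart path lies 2.9 kcal/mol above that of the endo substituted carbons bonded path. Next the exo members. The barrier in electronic energy above the separated molecules at ωB97M-V/def2-TZVP//B3LYP-D3(BJ)/def2-SVP in the gas phase of the exo substituted carbons apart path lies 3.1 kcal/mol above that of the endo substituted carbons bonded path. The barrier in electronic energy above the separated molecules at ωB97M-V/def2-TZVP//B3LYP-D3(BJ)/def2-SVP in the gas phase of the exo substituted carbons bonded path lies 3.5 kcal/mol above that of the endo substituted carbons bonded path. The spread across the series comes to a range of 3.5 kcal/mol between the lowest and the highest value of the barrier in electronic energy above the separated molecules at ωB97M-V/def2-TZVP//B3LYP-D3(BJ)/def2-SVP in the gas phase in the series.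

On to the transition states. The bond orders are of Wiberg's kind, in the IAO basis and the charges are IAO charges, at B3LYP-D3(BJ)/def2-SVP. The transition state is early in all four paths. Take the exo apart path, with C2-C6 and C8-C7 as the new bonds: C2-C6 at the transition state of the exo substituted carbons apart path, 2.41 Å, is longer than C8-C7, 2.26 Å. The exo bonded path has the other pairing, and there C8-C6 at the transition state of the exo substituted carbons bonded path, 2.25 Å, is shorter than C2-C7, 2.49 Å. The endo bonded path keeps that pairing: C2-C7 at the transition state of the endo substituted carbons bonded path, 2.54 Å, is longer than C8-C6, 2.19 Å. The endo apart path goes back to C2-C6 and C8-C7: C8-C7 at the transition state of the endo substituted carbons apart path, 2.23 Å, is shorter than C2-C6, 2.45 Å.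

Charges on the two alkene carbons next, member by member. The exo apart path has a charge of -0.32 e on C6 at the transition state of the exo substituted carbons apart path and a charge of 0.01 e on C7. The exo bonded path has a charge of -0.34 e on C6 at the transition state of the exo substituted carbons bonded path and a charge of 0.01 e on C7. The endo bonded path has a charge of -0.34 e on C6 at the transition state of the endo substituted carbons bonded path and a charge of 0.03 e on C7. The endo apart path has a charge of -0.33 e on C6 at the transition state of the endo substituted carbons apart path and a charge of 0.02 e on C7.

Last, the product side. The exo apart member shows a reaction energy on the exo substituted carbons apart path of -61.8 kcal/mol in electronic energy between the separate, relaxed molecules of the two sides at ωB97M-V/def2-TZVP//B3LYP-D3(BJ)/def2-SVP in the gas phase. The exo bonded member comes to a reaction energy on the exo substituted carbons bonded path of -62.1 kcal/mol in electronic energy between the separate, relaxed molecules of the two sides at ωB97M-V/def2-TZVP//B3LYP-D3(BJ)/def2-SVP in the gas phase. The endo bonded member has a reaction energy on the endo substituted carbons bonded path of -61.5 kcal/mol in electronic energy between the separate, relaxed molecules of the two sides at ωB97M-V/def2-TZVP//B3LYP-D3(BJ)/def2-SVP in the gas phase. The endo apart member shows a reaction energy on the endo substituted carbons apart path of -62.8 kcal/mol in electronic energy between the separate, relaxed molecules of the two sides at ωB97M-V/def2-TZVP//B3LYP-D3(BJ)/def2-SVP in the gas phase.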